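The forecaster thought at once of a ketene adding to a ring alkene, with a four-membered ring closing between them. The structures themselves say this much. One molecule, `CCC(C)=C=O`, has a carbon that bears an ethyl and a methyl group and is doubly bonded to a second carbon, which in turn is doubly bonded to oxygen. The other, `C1=CC1`, is a three-membered ring with one double bond. In the product `CC[C@@]1(C)C(=O)[C@@H]2C[C@@H]21` a four-membered ring that holds the carbonyl group shares an edge with the three-membered ring, which stays intact. With the labels of the reacting atoms the step reads `CC[C:6](C)=[C:8]=O.C1[CH:4]=[CH:1]1>>CC[C@@:6]1(C)[C:8](=O)[C@@H:4]2C[C@H:1]12`. Two bonds form, C6-C1 and C8-C4. For what comes below, partner A is `CC[C:6](C)=[C:8]=O`, which bears C6 and C8, and partner B is `[CH:1]1=[CH:4]C1`, which bears C1 and C4.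

The forecaster reasoned that the two alkyl groups would shield C6 and push electron density toward the cumulated system, so that the electrophilic site should be C8, next to the oxygen. It thought that the ring alkene would be an unusually willing nucleophile toward that carbon. From this the forecaster concluded that C8-C4 would carry the main part of the electronic reorganisation at the transition state and should therefore be short there. The C6-C1 contact was expected to be much longer, since the forecaster pictured that bond closing only beyond the transition state, once C6 had rehybridised and its alkyl groups had swung aside. For the barrier, the forecaster argued that the alkyl groups would dampen the electrophilicity somewhat and resist the final closure, but that the reactivity of the ring alkene and a good orbital match should keep the climb from the complex of the two partners small. With one bond expected to be almost made and the other hardly started, the forecaster judged that the overall geometry would sit midway between the two ends of the path, and its guess for the transition state was central.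

The geometry of the saddle point comes first in the calculation. For the bond at the carbonyl carbon the optimised structure has a C8-C4 distance of 1.87 Å at the transition state, to be set beside a C8-C4 distance of 1.50 Å at the product end of the path. On this distance, the blind forecast of 1.95 Å for C8-C4 at the transition state came out 0.08 Å too long, which counts as a hit. The other contact, at the carbon with the two alkyl groups, appears with a C6-C1 distance of 2.94 Å, and the path ends with a C6-C1 distance of 1.55 Å at the product end of the path. The blind forecast of 2.60 Å for C6-C1 at the transition state came out 0.34 Å too short.

How much bonding these distances stand for is a separate question, and it needs a definition: bond orders are Wiberg bond orders in the IAO basis and charges are IAO charges, at B3LYP-D3(BJ)/def2-SVP. By that measure, the bond order of C8-C4 at the transition state, 0.46, is larger than that of C6-C1, 0.13. The two double bonds that take part are also affected, and the computed structure shows a bond order of 1.49 for C6-C8 at the transition state and a bond order of 1.44 for C4-C1. Expressed as progress along each forming bond, C8-C4 has covered 46% of the way to its product bond order, whereas C6-C1 has covered 14% of the way to its product bond order. Over the pair, the two forming bonds have made 30% of their change in bond order on average. Regarding the place of the saddle point on the path, the blind forecast that the transition state would be central does not hold: this is an early transition state.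

The energies remain, and their convention has to be fixed before any of them is quoted: energies are given in electronic energy at ωB97M-V/def2-TZVP//B3LYP-D3(BJ)/def2-SVP in the gas phase, unless something else is named, and a barrier is counted from the complex of the two partners. The end of the path is characterised by a reaction energy of -54.9 kcal/mol in electronic energy between the minima at the two ends of the path at ωB97M-V/def2-TZVP//B3LYP-D3(BJ)/def2-SVP in the gas phase. A decomposition is available at the level of the geometry and from another starting point: the 24.0 kcal/mol of electronic energy to distort partner A, the 6.9 kcal/mol of electronic energy to distort partner B and the electronic interaction energy of -16.6 kcal/mol between them add up to the barrier of 14.3 kcal/mol in electronic energy above the separated molecules at B3LYP-D3(BJ)/def2-SVP in the gas phase. Between the two partners, the electronic distortion energy of partner A at B3LYP-D3(BJ)/def2-SVP in the gas phase, 24.0 kcal/mol, is larger than that of partner B, 6.9 kcal/mol. At the reference convention the calculation gives a barrier of 21.7 kcal/mol in electronic energy above the complex of the two partners at ωB97M-V/def2-TZVP//B3LYP-D3(BJ)/def2-SVP in the gas phase. For this quantity, the blind forecast of 13.0 kcal/mol for the barrier in electronic energy above the complex of the two partners at ωB97M-V/def2-TZVP//B3LYP-D3(BJ)/def2-SVP in the gas phase came out 8.7 kcal/mol too low.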